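`COc1cccc([C:9]#[N+:3][O-:6])c1.C[C:5]#[CH:7]>>COc1cccc(-[c:9]2[n:3][o:6][cH:7][c:5]2C)c1`

`N#Cc1cccc([C:9]#[N+:3][O-:6])c1.C[C:5]#[CH:7]>>C[c:5]1[c:9](-c2cccc(C#N)c2)[n:3][o:6][cH:7]1`

Taken from left to right as drawn, the one reaction is a 1,3-dipolar cycloaddition of a nitrile oxide to an alkyne and so is the other.

The single change between the two: the methoxy group of the 3-methoxyphenyl member is a cyano group in the 3-cyanophenyl member. Left-hand side, either member: two separate molecules, the aryl nitrile oxide and propyne. The nitrile oxide has the aryl ring on C9, a triple bond between C9 and N3, a formal positive charge on N3 and a formal negative charge on O6. Propyne has a triple bond between C5 and C7, with the methyl group on C5 and a hydrogen on C7. Right-hand side, either member: one molecule, an isoxazole, whose five-membered ring runs C9, N3, O6, C7, C5 and back to C9. New there: C9-C5 forms and O6-C7 forms, and these two bonds close the ring. Nothing is drawn as broken. C9-N3 and C5-C7, triple on the left-hand side, stand as ring bonds on the right-hand side, and the formal charges are gone. The changed group is further off, on both sides of each reaction: it stands on the benzene ring, meta to the ring carbon bonded to C9, so neither on an atom whose bonds change nor next to one.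

Reactants and products keep their gas-phase structures, and the solvent model is applied to these in a single-point calculation; what is compared throughout is the electronic reaction energy at B3LYP-D3(BJ)/def2-SVP; right-hand side less left-hand side, taken between the separate, relaxed molecules of the two sides: that is either member's reaction energy; reaction energies are ranked with their signs, the more negative being the lower, and not ranked at 1.0 kcal/mol or less apart.

In the gas phase the 3-methoxyphenyl member shows a reaction energy of -78.1 kcal/mol, the 3-cyanophenyl member one of -79.4 kcal/mol, so that the 3-cyanophenyl member lies 1.3 kcal/mol lower.

Taken in a conductor-like polarizable continuum model of toluene, the reaction energy is -77.0 kcal/mol in the 3-methoxyphenyl member's case and -78.3 kcal/mol in the 3-cyanophenyl member's: a difference of 1.3 kcal/mol, and the 3-cyanophenyl member lies lower.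

The difference, the 3-cyanophenyl member's reaction energy less the 3-methoxyphenyl member's, is what a formal exchange would cost or give: the 3-cyanophenyl member's reaction forwards together with the 3-methoxyphenyl member's backwards.

The step from the gas phase to the conductor-like model of toluene changes the reaction energy of the 3-methoxyphenyl member by +1.1 kcal/mol and that of the 3-cyanophenyl member by +1.1 kcal/mol; the difference is -1.3 kcal/mol both times: unchanged to the tenth.

The count for this class covers 101 pairs built from 82 reactions: this change of medium shifts a reaction energy by 1.2 kcal/mol and the difference within a pair by 0.2 kcal/mol, median sizes; in eight pairs out of ten the difference changes by at most 0.5 kcal/mol; a lower member can be named in the gas phase in 61 pairs: in the conductor-like model of toluene the same member is lower in 58, the other in none, and the call is too close in 3; this pair was itself counted.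

In the case of one more pair from this class, the difference in the gas phase serves as the estimate in the conductor-like model of toluene, to within 0.5 kcal/mol eight times out of ten; the lower member stays the lower in 58 of 61 pairs that can be ranked; for a single reaction energy the median shift is 1.2 kcal/mol, two times the difference's 0.2 kcal/mol or more; what is measured is the change of medium, not the error of the continuum model.

The rule holds exactly here: the difference is the same to the tenth at both settings; and the 3-cyanophenyl member keeps the lower reaction energy from the gas phase to the conductor-like model of toluene.

How often such an estimate holds was counted on some computed cases of the class; for further cases it may hold less often.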